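`C/[N:2]=[O+:4]\[CH-:1]O.C[CH3:6]`

Start with the bonds, and keep the labels in front of you. C1-C6 forms, N2-H6 forms, and C6-H6 breaks. You can follow this in the labelled reaction `C/[N:2]=[O+:4]\[CH-:1]O.C[CH3:6]>>C[NH:2][O:4][CH:1](O)[CH2:6]C`.

Who brings what? The molecule `C/[N:2]=[O+:4]\[CH-:1]O` carries C1, drawn with a negative formal charge, next to O4, drawn with a positive one, and O4 is joined to N2. Ethane, `C[CH3:6]`, supplies C6 and the hydrogen H6 that sits on it. In the product `C[NH:2][O:4][CH:1](O)[CH2:6]C` you find C6 attached to C1, while H6 has moved to N2.

How are the reacting atoms arranged at the saddle point? C1, O4, N2, H6 and C6 form a ring of five atoms there.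

Now you need an energy, and a convention for it: energies are given in electronic energy at B3LYP-D3(BJ)/def2-SVP in the gas phase, unless something else is named, and a barrier is counted from the separated molecules. The saddle point and the minima on both sides were optimised at that level; each other level is a single point on those same structures.

How high is the climb at the geometry's own level? The calculation finds a barrier of 21.0 kcal/mol in electronic energy above the separated molecules at B3LYP-D3(BJ)/def2-SVP in the gas phase.

What happens to that number when you change the level? Two other levels are at hand. For one of them the result is a barrier of 22.5 kcal/mol in electronic energy above the separated molecules at M06-2X/def2-TZVP//B3LYP-D3(BJ)/def2-SVP in the gas phase. Set against the geometry's own level, in electronic energy in the gas phase, the change from B3LYP-D3(BJ)/def2-SVP to M06-2X/def2-TZVP//B3LYP-D3(BJ)/def2-SVP raises the barrier, counted from the separated molecules, by 1.5 kcal/mol.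

And the remaining level? Here you get a barrier of 21.8 kcal/mol in electronic energy above the separated molecules at ωB97M-V/def2-TZVP//B3LYP-D3(BJ)/def2-SVP in the gas phase. Again set against the geometry's own level, in electronic energy in the gas phase, the change from B3LYP-D3(BJ)/def2-SVP to ωB97M-V/def2-TZVP//B3LYP-D3(BJ)/def2-SVP moves the barrier, counted from the separated molecules, by 0.8 kcal/mol, which counts as about the same.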